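Notes to self on what "the barrier" means for the addition of `O=c1[cH:7][cH:8][cH:1][cH:3]o1` to `[CH2:5]=[C:4]1CC(=O)OC1=O`. Reading the drawings: in the pyranone, C3 is bonded to the ring oxygen and C7 to the lactone carbonyl carbon, with C1 and C8 between them. In the anhydride, C5 is an exocyclic methylene carbon, and C4 is a ring carbon joined to one anhydride carbonyl carbon and to the ring methylene group. C7-C5 forms and C3-C4 forms. C8-C1 rises to a double bond, while C7-C8, C1-C3 and C5-C4 each drop to a single bond. The product `O=C1C[C@@:4]2([CH2:5][C@H:7]3[CH:8]=[CH:1][C@@H:3]2OC3=O)C(=O)O1` has a lactone bridge across the new six-membered ring, and C4 ends up as a spiro carbon.

The forecaster reasoned that the carbonyl group next to the alkene should ease the addition. It reasoned that the pyranone would have to give up its delocalization, and that making C4 quaternary would add to the cost. For the reaction energy the forecaster expected the usual gain from turning two pi bonds into two sigma bonds. It thought that the lost delocalization, the bridged lactone and the quaternary centre would take away part of that gain.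

Convention for everything below: barriers are counted from the separated molecules; unless something else is named they are given in electronic energy, in the gas phase, at ωB97M-V/def2-TZVP//B3LYP-D3(BJ)/def2-SVP. The calculation gives a barrier of 16.1 kcal/mol in electronic energy above the separated molecules at ωB97M-V/def2-TZVP//B3LYP-D3(BJ)/def2-SVP in the gas phase. On that number, the blind forecast of 24.0 kcal/mol for the barrier in electronic energy above the separated molecules at ωB97M-V/def2-TZVP//B3LYP-D3(BJ)/def2-SVP in the gas phase came out 7.9 kcal/mol too high. On the reaction energy, the blind forecast of -22.0 kcal/mol for the reaction energy in electronic energy between the separate, relaxed molecules of the two sides at ωB97M-V/def2-TZVP//B3LYP-D3(BJ)/def2-SVP in the gas phase came out 6.5 kcal/mol too high.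

Now the kind of energy. Zero-point energy is the vibrational energy that a molecule keeps even in its lowest state, and saddle point and reactants do not carry the same amount of it. In the calculation, going from electronic energy to electronic energy with zero-point energy raises the barrier by 1.5 kcal/mol. Next, going from electronic energy to enthalpy moves the barrier by 0.8 kcal/mol, which counts as about the same. With free energy things look different: going from electronic energy to free energy (harmonic, 1 atm) raises the barrier by 15.3 kcal/mol. With the low modes treated after Grimme and the standard state changed, the calculation gives a barrier of 30.0 kcal/mol in free energy (low modes after Grimme, 1 M) above the separated molecules at ωB97M-V/def2-TZVP//B3LYP-D3(BJ)/def2-SVP in the gas phase.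

Last, where the count starts. For the other starting point the calculation gives a barrier of 25.3 kcal/mol in electronic energy above the complex of the two partners at ωB97M-V/def2-TZVP//B3LYP-D3(BJ)/def2-SVP in the gas phase.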